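`Clc1ccccc1-[c:5]1[n:7][n:6][n:8](-c2ccccc2)[n:4]1`

C5-N7 and N8-N6 are the two bonds that have to break in `Clc1ccccc1-[c:5]1[n:7][n:6][n:8](-c2ccccc2)[n:4]1>>Clc1ccccc1[C:5]#[N+:4][N-:8]c1ccccc1.[N:7]#[N:6]`. The step drawn here, read from left to right, is a loss of dinitrogen from a 2-substituted tetrazole to a nitrile imine.

What is the molecule on the left? It is `Clc1ccccc1-[c:5]1[n:7][n:6][n:8](-c2ccccc2)[n:4]1`, a five-membered ring of one carbon and four nitrogens, joined in the sequence C5, N7, N6, N8, N4 and closed by a bond from N4 back to C5. It carries no formal charges.

What sits at the reacting atoms? C5 bears a phenyl ring with a chlorine on the ring carbon ortho to the point of attachment. N8 bears a phenyl ring with no further substituent. N6 and N7 bear no substituent and are bonded to each other.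

What stands on the right? Two separate molecules. One is `Clc1ccccc1[C:5]#[N+:4][N-:8]c1ccccc1`, an open chain of C5, N4 and N8 with an aryl ring at each end; N4 has a formal positive charge and N8 a formal negative charge. The other is `[N:7]#[N:6]`, dinitrogen, built from N6 and N7.

Which bonds are gone, and which are new? With C5-N7 and N8-N6 gone, the ring stands open at two places, and the pair of N6 and N7 is a molecule of its own. No bond is drawn between atoms that were apart on the left. What is new lies within pairs that were already neighbours: C5-N4 is drawn as a triple bond in the chain, and N6-N7 as a triple bond in dinitrogen.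

The geometries come from B3LYP-D3(BJ)/def2-SVP and stay the same at both levels; the energies are electronic, in the gas phase; by reaction energy is meant the difference between the separate, relaxed molecules of the two sides.

At B3LYP-D3(BJ)/def2-SVP this step's reaction energy is 17.4 kcal/mol; at B3LYP-D3(BJ)/def2-TZVP it is 10.5 kcal/mol: the reaction energy shifts by -6.9 kcal/mol.

In this class, with 274 steps counted, the shift has its median at -7.1 kcal/mol; -7.6 kcal/mol to -6.4 kcal/mol holds eight of ten; this step is among those counted and lies inside that span.

On a further step of the class, its reaction energy at B3LYP-D3(BJ)/def2-SVP less 7.1 kcal/mol stands for the one at B3LYP-D3(BJ)/def2-TZVP; the margin is 0.7 kcal/mol, that span's farthest reach from its median; such a margin covers the move from one level to the other and says nothing of the error left at the second.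

On this step: 17.4 kcal/mol less 7.1 kcal/mol gives 10.3 kcal/mol; at B3LYP-D3(BJ)/def2-TZVP the calculation gives 10.5 kcal/mol, 0.2 kcal/mol away, inside the margin.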